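`C[C:6](=O)[O:4][CH2:5][O:1]O`

An acetyl group sits on O4, and a hydroperoxide group sits on C5, with O1 as the oxygen bound to that carbon. O4 and O1 are the two oxygens on one methylene carbon, and the molecule is hydroperoxymethyl acetate, an open chain with no ring as drawn. Here it stands with its products, formaldehyde and peracetic acid: `C[C:6](=O)[O:4][CH2:5][O:1]O>>[O:4]=[CH2:5].C[C:6](=O)[O:1]O`. The steps of its class are taken from two public data sets and computed anew: those in which the same pattern of bonds between the same elements forms, breaks and changes in order.

Take the reactant atom by atom. C6 is the carbonyl carbon of the acetyl group: it bears a methyl group and a carbonyl oxygen, and its third neighbour is O4. O4 is the ester oxygen, bound to C6 and C5. C5 bears two hydrogens and no carbon neighbour; its two other neighbours are O4 and O1. O1 is bound to C5 and to the terminal hydroxyl oxygen, and that oxygen-oxygen bond stays intact through the step. The methyl group and the carbonyl oxygen on C6 also stay where they are, and no hydrogen changes its place.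

Two bonds break and one forms. C6-O4 breaks, which takes the acetyl group off the ester oxygen. C5-O1 breaks, which takes the hydroperoxide group off the methylene carbon. C6-O1 forms, a new bond that puts the acetyl group onto the peroxide oxygen. C5-O4 rises to a double bond. At the saddle point the reacting atoms C6, O4, C5 and O1 form a ring of four atoms. On the product side, C5 and O4 are the formaldehyde, and C6 now bears O1, which keeps its hydroxyl oxygen.

Counted from the minimum at the reactant end of the path: electronic energies, gas phase, geometries from B3LYP-D3(BJ)/def2-SVP throughout. -1.0 kcal/mol: by so much this step's barrier moves from B3LYP/def2-SVP, 55.6 kcal/mol, to B3LYP-D3(BJ)/def2-SVP, 54.6 kcal/mol. Among the 112 steps of its class computed alike the median move is -0.7 kcal/mol; between -1.5 kcal/mol and -0.1 kcal/mol lie eight of ten: this step lies inside that span. The barrier at B3LYP/def2-SVP with the class's median added came within 0.8 kcal/mol of the barrier at B3LYP-D3(BJ)/def2-SVP in eight of ten or more of these steps: allow for as much on a next step of the class. This step's own sum, 54.9 kcal/mol, misses its barrier at B3LYP-D3(BJ)/def2-SVP by 0.3 kcal/mol: within the allowance; without the median added the miss is 1.0 kcal/mol; this step is itself among the 112 steps counted.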